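What happens to the atoms in `C[C@:2]1(c2c(F)c(F)c(F)c(F)c2F)[CH2:5][C:4](=O)[O:9]1>>C[C:2](c1c(F)c(F)c(F)c(F)c1F)=[CH2:5].O=[C:4]=[O:9]`, and how far along its path does the saddle point of this step lie?

Start with the bonds. Two bonds have to break: C5-C4 and C2-O9. Nothing has to be made between atoms that stand apart in the reactant, where C5 and C2 are already bonded, as are O9 and C4. C5-C2 rises to a double bond. O9-C4 rises to a double bond.

The step drawn here, read from left to right, is a loss of carbon dioxide from a beta-lactone ([2+2] cycloreversion to an alkene).

Now walk round the reactant, `C[C@:2]1(c2c(F)c(F)c(F)c(F)c2F)[CH2:5][C:4](=O)[O:9]1`. Its ring holds four atoms, C2, C5, C4 and O9, linked in that order, with O9 joined back to C2. C2 carries no hydrogen. Besides its two ring bonds, to C5 and to O9, it bears a methyl group and a pentafluorophenyl group, an aromatic ring attached directly to C2 with fluorine on each of its five remaining carbons. As drawn, C2 is a stereocentre. C5 is a methylene group with two hydrogens, and it stands between C2 and C4. C4 is the carbonyl carbon: it has a double bond to an oxygen that carries no label and single bonds to C5 and O9. O9 is the ring oxygen, between C4 and C2, and it bears nothing else. Apart from the carbonyl oxygen on C4, every group beyond the ring stands on C2, the carbon that also holds O9.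

Now the two products. Breaking C5-C4 and C2-O9 divides the ring into two pairs of atoms. The pair C2 and C5 becomes `[CH2:5]=[C:2](C)c1c(F)c(F)c(F)c(F)c1F`, an alkene in which C2 still bears the methyl and pentafluorophenyl groups and C5 is a methylene end with its two hydrogens. The alkene has no stereocentre. The pair C4 and O9, with the unlabelled oxygen still on C4, becomes `O=[C:4]=[O:9]`, carbon dioxide, in which C4 has one double bond to O9 and one to the unlabelled oxygen. The four-membered ring stands in neither product.

At B3LYP-D3(BJ)/def2-SVP in the gas phase: electronic energies, counted from the minimum at the reactant end of the path; a bond's progress is the share made of its change in Wiberg bond order between the path's two ends.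

33.6 kcal/mol up to the saddle point, -14.4 kcal/mol from end to end of the path.

The saddle point has C5-C4 at 1.73 Å (bond order 0.62) and C2-O9 at 2.22 Å (bond order 0.16).

The 142 steps of its class, computed alike, have a median of 59% for how far the two breaking bonds have come at the saddle point, and eight of ten lie between 57% and 60%; here it is 59% on the mean: this step lies at that median.

Of these steps the half with a reaction energy of -14.7 kcal/mol or under has its saddle points at a median of 59%, the other half at 59%: in this class the two halves do not part clearly; this step is of the less downhill half.

Three classes computed alike, in the order of their median reaction energies, each with that median and with the median of how far the bonds have come at its saddle points: 57 steps of the kind a 1,3-dipolar cycloaddition of an azomethine imine to an alkyne: -58.7 kcal/mol, 24%; this step's own class, 142 steps: -14.7 kcal/mol, 59%; 49 steps of the kind a loss of carbon monoxide from a pyrrole-2,3-dione to an imidoylketene: +39.7 kcal/mol, 75%.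

Over the steps of this step's class the bond in C5-C4's place is the further along at the saddle point in 0 of every 100, the one in C2-O9's place in 98; in 2 the two are level or no call can be made; in this step C2-O9 is the further along. At the more reliable ωB97M-V/def2-TZVP the median reaction energy for the loss of carbon monoxide from a pyrrole-2,3-dione to an imidoylketene would be about +31 kcal/mol in place of +39.7 kcal/mol.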